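`O=[C:6](O)[CH2:8][N:7]=[O:1]`

A: Take what both reactions share. A carbon, C8, bears a nitroso group through N7 and a carboxylic acid group through C6. In the product the acid carbon sits on nitrogen: C6-N7 forms and C8-C6 breaks. The reacting atoms C6, N7 and C8 make a ring of three atoms at the saddle point. The hydrogen member is `O=[C:6](O)[CH2:8][N:7]=[O:1]>>O=[C:6](O)[N+:7]([O-:1])=[CH2:8]`.

B: And the other one?

A: The methyl member is `C[CH:8]([N:7]=[O:1])[C:6](=O)O>>C/[CH:8]=[N+:7](\[O-:1])[C:6](=O)O`. One hydrogen on C8 is replaced by a methyl group, and nothing else is touched.

B: Then the varied group stands directly on a reacting atom, the one that gives up its bond to C6. In the product drawing C8 is doubly bonded to N7, which carries a formal positive charge, and O1, now singly bonded to N7, a negative one. What does the methyl group do to the barrier? Does it alter how far either bond has come at the saddle point? Where does each reaction finish in energy?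

A: Conventions before energies: the level is B3LYP-D3/TZVP in the gas phase and the energies are given in electronic energy, unless something else is named; a barrier is counted from the reactant as the data set optimised it on its own. The energies are the RGD1 data set's own, at B3LYP-D3/TZVP; the set assigned each saddle point to its reaction with a trained classifier and reports no path followed from any of them at a DFT level; bond orders and charges are ours, at B3LYP-D3(BJ)/def2-SVP on the data set's geometries.

B: Good. The barrier, then.

A: The calculation gives a clear reply: going from the hydrogen member to the methyl member lowers the barrier in electronic energy at B3LYP-D3/TZVP in the gas phase (above the reactant as the data set optimised it on its own) by 6.0 kcal/mol, from 46.0 kcal/mol to 40.0 kcal/mol.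

B: Now the two saddle points. The methyl group is on C8. The bond to ask about is C8-C6, then C6-N7. How are you counting their change?

A: For that, bond orders are Wiberg bond orders in the IAO basis, at B3LYP-D3(BJ)/def2-SVP on the data set's geometries. Set side by side, the two members are about the same in the mean share of their change in bond order that the two forming and breaking bonds have made, the share of its change in bond order that C6-N7 has made, the share of its change in bond order that C8-C6 has made and the synchronicity, all at the transition state.

B: That covers both bonds and how evenly they change. What about the position of the saddle point between reactant and product?

A: By the calculation, the transition state is central in both members.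

B: Which leaves the energy of the product side against the reactant side.

A: Here the calculation separates the pair: the reaction energy in electronic energy at B3LYP-D3/TZVP in the gas phase (between the molecules of the two sides, each as the data set optimised it on its own) for the hydrogen member, 1.6 kcal/mol, is higher than that for the methyl member, -13.2 kcal/mol.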